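Question: for the rearrangement of `[CH2:6]=[CH:11][CH2:7][O:5][c:1]1[cH:9][cH:3][cH:8]c(OC(C)=O)c1` to `C=CC[C@@H]1C=CC(OC(C)=O)=CC1=O`, how long are the two changing sigma bonds at the saddle point, how far along the path does it lie, and how high is the barrier?

The forecaster thought at once of an allyl group moving from the ether oxygen to a ring carbon next to the carbon that bears that oxygen. The drawn structures say what has to happen. O5-C7 breaks. C9-C6 forms. C1-O5 rises to a double bond, so C1 ends as a carbonyl carbon. The allyl double bond moves as well: C11-C6 drops to a single bond and C7-C11 rises to a double bond. The atoms O5, C7, C11, C6, C9 and C1 make up the ring of six at the transition state, which has the chair shape. The acetoxy group sits on the ring carbon opposite C9.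

The forecaster reasoned that the cost of the step would come mainly from the benzene ring giving up its cyclic conjugation. It thought that the new carbonyl group would repay only part of that cost. The barrier was therefore expected to lie above that of an allyl vinyl ether without a benzene ring. The forecaster judged the acetoxy group to be roughly neutral, so it expected no shift worth counting from it. It assumed that an intramolecular step would change entropy hardly at all, so that the free energy barrier should stay close to the electronic one. On geometry, the forecaster pictured the carbon-oxygen bond as further along than the carbon-carbon bond, since the lone pairs on oxygen and the growing carbonyl group should help the cleavage. It thought that the bond orders would be about midway in their transfer, and it concluded that the transition state would be central.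

Now the calculation, taken in the order of the question. For the new carbon-carbon bond the optimised saddle point has C9-C6 measuring 2.22 Å at the transition state, against C9-C6 measuring 1.57 Å at the product end of the path. The blind forecast of 2.25 Å for C9-C6 at the transition state was 0.03 Å too long, which counts as a hit. The ether bond starts with O5-C7 measuring 1.42 Å at the reactant end of the path, and the saddle point shows O5-C7 measuring 2.15 Å at the transition state. On this second distance, the forecast of 1.95 Å for O5-C7 was 0.20 Å too short.

How far have the two bonds come? A convention is needed here: bond orders are Wiberg bond orders in the IAO basis and charges are IAO charges, at B3LYP-D3(BJ)/def2-SVP. In these terms C9-C6 stands at 38% of its change in bond order at the transition state, and O5-C7 stands at 70% of its change in bond order. The corresponding values are a bond order of 0.36 for C9-C6 and a bond order of 0.28 for O5-C7. Averaged over the pair, the two forming and breaking bonds have made 54% of their change in bond order on average. As to where the saddle point lies, the blind forecast that the transition state would be central holds: the transition state is central.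

The charges on the two ends of the ether bond can be followed as well. The oxygen goes from O5 with a charge of -0.33 e at the reactant end of the path to O5 with a charge of -0.45 e at the transition state. Its former partner goes from C7 with a charge of -0.04 e at the reactant end of the path to C7 with a charge of -0.15 e at the transition state.

Last comes the energy, with its convention: unless something else is named, an energy here is a free energy (low modes after Grimme, 1 atm) at ωB97X-D/def2-TZVP on geometries from B3LYP-D3(BJ)/def2-SVP in the gas phase, and a barrier is counted from the reactant at its lowest located minimum. The dienone side stands at a reaction energy of 6.0 kcal/mol in free energy (low modes after Grimme, 1 atm) between the separate, relaxed molecules of the two sides at ωB97X-D/def2-TZVP//B3LYP-D3(BJ)/def2-SVP in the gas phase. For the climb to the chair saddle point the calculation finds a barrier in free energy (low modes after Grimme, 1 atm) above the reactant at its lowest located minimum at ωB97X-D/def2-TZVP//B3LYP-D3(BJ)/def2-SVP in the gas phase that comes to 37.7 kcal/mol. The blind forecast of 34.0 kcal/mol for the barrier in free energy (low modes after Grimme, 1 atm) above the reactant at its lowest located minimum at ωB97X-D/def2-TZVP//B3LYP-D3(BJ)/def2-SVP in the gas phase was 3.7 kcal/mol too low.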